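`C[C:8]#[N+:2][CH2-:9].FC(F)(F)[C:4]#[CH:3]`

Which bonds change in the step below, and what margin belongs on a further step of its class?

A methyl group sits on C8 of `C[C:8]#[N+:2][CH2-:9]`, a carbon triply bonded to N2, and N2 carries the formal positive charge; its other neighbour, the methylene end C9, carries the formal negative charge. In `FC(F)(F)[C:4]#[CH:3]`, a trifluoromethyl group sits on C4 and one hydrogen on C3, and these two carbons share the triple bond. The whole step reads `C[C:8]#[N+:2][CH2-:9].FC(F)(F)[C:4]#[CH:3]>>C[C:8]1=[N:2][CH2:9][C:4](C(F)(F)F)=[CH:3]1`. As drawn, from left to right, this step is a 1,3-dipolar cycloaddition of a nitrile ylide to an alkyne.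

The right-hand side is one molecule, `C[C:8]1=[N:2][CH2:9][C:4](C(F)(F)F)=[CH:3]1`, with a five-membered ring and no formal charges. Two bonds are new: C8-C3 forms between the nitrile carbon of the ylide and the hydrogen-bearing alkyne carbon, and C9-C4 forms between the methylene end and the alkyne carbon with the trifluoromethyl group. No bond is gone outright, and no atom leaves either molecule. C3-C4 drops to a double bond. The carbon-nitrogen triple bond of the ylide appears as a double bond in the ring. C4 now has three carbon neighbours: C3, C9 and the trifluoromethyl carbon. C3 has C4, C8 and its hydrogen.

Only the level of the energy changes: the geometries are those of B3LYP-D3(BJ)/def2-SVP; each reaction energy is taken between the separate, relaxed molecules of the two sides; the comparison is of electronic energies in the gas phase. This step's reaction energy reads -100.1 kcal/mol at M06-2X/def2-TZVP and -104.4 kcal/mol at ωB97M-V/def2-TZVP, a shift of -4.3 kcal/mol. For this class (296 counted steps), shifts run from -5.7 kcal/mol to -4.2 kcal/mol in eight cases of ten, with a median of -4.8 kcal/mol; among those counted, this step lies inside that span. For a further step of this class, the class's rule gives its reaction energy at ωB97M-V/def2-TZVP as the one at M06-2X/def2-TZVP less 4.8 kcal/mol, give or take 0.9 kcal/mol, as far as that span reaches from the median; it is the shift's spread that the margin measures: how near either level comes to the true value is another matter. This step by the rule: -100.1 kcal/mol less 4.8 kcal/mol comes to -104.9 kcal/mol, against -104.4 kcal/mol at ωB97M-V/def2-TZVP, a gap of 0.5 kcal/mol, inside the margin.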